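Look at the drawing with me, class: `COC[N:3]=[N+:5]=[N-:9].Clc1cccc([C:8]#[N:4])c1>>COC[n:3]1[n:5][n:9][n:4][c:8]1-c1cccc(Cl)c1`. Start with what sits on the reacting atoms. On the left, N3 carries a methoxymethyl group, N5 in the middle of the chain has a formal positive charge, and N9 at the end has a formal negative charge. On the right, C8 of the cyano group is attached directly to a benzene ring with a chlorine in the meta position, and N4 is a bare terminal atom.

As drawn, from left to right, this step is a 1,3-dipolar cycloaddition of an organic azide to a cyano group. Partner A is `COC[N:3]=[N+:5]=[N-:9]`, which bears N3, N5 and N9, and partner B is `[N:4]#[C:8]c1cccc(Cl)c1`, which bears N4 and C8.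

What do you have to make? Two bonds form, N3-C8 and N9-N4, and they close a ring of five atoms. N3-N5, N5-N9 and C8-N4 all remain as bonds in that ring. So ask yourself: how long are the two new contacts at the transition state, how far has each come, and which partner gives electrons?

Take the lengths. The saddle point, with a single imaginary frequency of 461i cm-1, has 1.93 Å for N3-C8 and 2.10 Å for N9-N4 at the transition state. Set beside these N3-C8 measuring 1.36 Å at the product end of the path and N9-N4 measuring 1.35 Å.

How far along is that? A word on the terms you will meet: charges are IAO charges and bond orders are Wiberg bond orders in the IAO basis, at B3LYP-D3(BJ)/def2-SVP. You find an N3-C8 bond order of 0.42 at the transition state and an N9-N4 bond order of 0.36. Inside the partners you find an N3-N5 bond order of 1.35, an N5-N9 bond order of 2.17 and a C8-N4 bond order of 2.42. The two forming bonds have made 31% of their change in bond order on average. And the position on the path? The transition state is early, and along the path the bonds change in one stage.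

Which partner gives electrons? Partner A has given up 0.09 e of charge at the transition state, and partner B has taken up 0.09 e of charge at the transition state. The orbitals sit beside that charge flow: the gap from the HOMO of partner A to the LUMO of partner B at B3LYP-D3(BJ)/def2-SVP, 5.4 eV, is smaller than the gap from the HOMO of partner B to the LUMO of partner A at B3LYP-D3(BJ)/def2-SVP, 6.6 eV.

Now, how high is the barrier? Take this as your convention: unless the sentence names something else, read every energy as electronic energy with zero-point energy at ωB97M-V/def2-TZVP on geometries from B3LYP-D3(BJ)/def2-SVP in the gas phase and every barrier as measured from the complex of the two partners. On that footing, the calculation gives a barrier of 29.0 kcal/mol at ωB97M-V/def2-TZVP//B3LYP-D3(BJ)/def2-SVP in the gas phase, in electronic energy with zero-point energy, above the complex of the two partners.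

What does it cost to bend each partner into shape, and what comes back once they interact? The 24.1 kcal/mol of electronic energy to distort partner A, the 11.7 kcal/mol of electronic energy to distort partner B and the electronic interaction energy of -16.8 kcal/mol between them add up to the barrier of 19.0 kcal/mol in electronic energy above the separated molecules at B3LYP-D3(BJ)/def2-SVP in the gas phase.

Where does the step end? The path closes with a -22.9 kcal/mol reaction energy at ωB97M-V/def2-TZVP//B3LYP-D3(BJ)/def2-SVP in the gas phase, in electronic energy with zero-point energy, between the minima at the two ends of the path.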